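The phenyl member is drawn as `C/[N:9]=[C:4](\c1ccccc1)[O:7][c:2]1ccccc1>>C[N:9]([C:4](c1ccccc1)=[O:7])[c:2]1ccccc1`, and the 4-cyanophenyl member as `C/[N:9]=[C:4](\c1ccc(C#N)cc1)[O:7][c:2]1ccccc1>>C[N:9]([C:4](c1ccc(C#N)cc1)=[O:7])[c:2]1ccccc1`. Each of the two reactions drawn here, read from left to right, is a Chapman rearrangement.

A single change separates the two structures: the aryl ring on C4 is an unsubstituted phenyl ring in the phenyl member and carries a cyano group at its para position in the 4-cyanophenyl member. Each reactant is an aryl imidate. C4 bears that aryl ring, a double bond to N9 and a single bond to O7. N9 carries a methyl group, and O7 links C4 to C2, a carbon of a second ring, which is an unsubstituted phenyl ring in both members. In both reactions this ring migrates from oxygen to nitrogen: the C2-N9 bond forms and the C2-O7 bond breaks. O7-C4 rises to a double bond, and C4-N9 drops to a single bond. The ring that differs is therefore attached directly to C4, an atom that keeps its three neighbours and stands next to both O7 and N9. The cyano group lies further off, at the ring position opposite the bond to C4, and none of its atoms is a reacting atom. Each product is a tertiary amide: N9 bears the methyl group, the migrated phenyl ring and C4, now a carbonyl carbon. C4 keeps a phenyl ring in the product of the phenyl member and a 4-cyanophenyl ring in that of the 4-cyanophenyl member.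

The barriers are given at B3LYP-D3(BJ)/def2-SVP, in the gas phase, all of them; for either member a barrier is the height above the reactant at its lowest located minimum; the geometries come from B3LYP-D3(BJ)/def2-SVP for both kinds of energy, the harmonic frequencies from the same level; gaps of 1.0 kcal/mol or less are left uncalled; for the free energies every molecule counts as an ideal gas at 1 atm and 298.15 K. The barriers in electronic energy are 39.3 kcal/mol for the phenyl member and 40.5 kcal/mol for the 4-cyanophenyl member, a gap of 1.2 kcal/mol with the phenyl member as the lower. In free energy the barrier is 38.4 kcal/mol for the phenyl member and 39.6 kcal/mol for the 4-cyanophenyl member: the phenyl member has the lower barrier, by 1.2 kcal/mol. The phenyl member's barrier moves by -0.9 kcal/mol from electronic energy to free energy, the 4-cyanophenyl member's by -0.9 kcal/mol: taken as the 4-cyanophenyl member's barrier less the phenyl member's, the gap is +1.2 kcal/mol before the change and after, the same to the tenth. Taking the counted pairs of the class together, 178 pairs of 132 reactions, by size, the median move is 1.0 kcal/mol for a barrier and 0.5 kcal/mol for a gap, and eight gaps of ten move by 0.9 kcal/mol or less; counted over the 99 pairs whose gap is called in electronic energy: the same order in free energy in 79, the other order in none, too close to call in 20; the count takes in this pair too. When a further pair of the class is taken up, what the gap is in electronic energy serves as the estimate in free energy, and eight of ten stay within 0.9 kcal/mol of that; the barriers themselves move at least twice as far: 1.0 kcal/mol in the median against 0.5 kcal/mol; the 0.9 kcal/mol comes from the spread of the gaps' moves and says nothing of the error of the harmonic treatment. The gap of this pair moves by 0.0 kcal/mol, which lies within the 0.9 kcal/mol that covers eight cases of ten; the phenyl member has the lower barrier in electronic energy and in free energy alike: the order holds.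

How often such an estimate holds was counted on some computed cases of the class; for further cases it may hold less often.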